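Student: My notes quote several numbers for one saddle point; which one is the barrier of this reaction?

Tutor: Let us begin with the drawing, `CO[C:6]([C:2](C)=[CH2:9])=[CH2:1].FC(F)[CH:3]=[O:8]>>CO[C:6]1=[C:2](C)[CH2:9][O:8][C@@H:3](C(F)F)[CH2:1]1`. A methoxy group sits on C6 and a methyl group on C2, while C1 and C9 are the two methylene ends. On the other partner, a difluoromethyl group sits on C3, the carbon of the carbonyl group, and O8 is its oxygen. As drawn, from left to right, this step is a hetero-Diels-Alder reaction of a diene with a heterodienophile. Two bonds form, C1-C3 and C9-O8, and they close a ring of six atoms. C6-C2 rises to a double bond, C1-C6 and C2-C9 drop to single bonds, and C3-O8 drops to a single bond. The transition state of this step is exo, with difluoromethyl as the reference group.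

So how high does that saddle point stand, in which kind of energy, and counted from where? Unless something else is named, an energy here is an electronic energy at ωB97M-V/def2-TZVP on geometries from B3LYP-D3(BJ)/def2-SVP in the gas phase and a barrier is counted from the separated molecules. On that convention the calculation arrives at a barrier of 15.8 kcal/mol in electronic energy above the separated molecules at ωB97M-V/def2-TZVP//B3LYP-D3(BJ)/def2-SVP in the gas phase.

Now let us walk through the kinds of energy. With zero-point energy the step has a barrier of 17.6 kcal/mol in electronic energy with zero-point energy above the separated molecules at ωB97M-V/def2-TZVP//B3LYP-D3(BJ)/def2-SVP in the gas phase. Enthalpy comes next, as a barrier of 16.9 kcal/mol in enthalpy above the separated molecules at ωB97M-V/def2-TZVP//B3LYP-D3(BJ)/def2-SVP in the gas phase. For free energy the computed saddle point carries a barrier of 30.8 kcal/mol in free energy (harmonic, 1 atm) above the separated molecules at ωB97M-V/def2-TZVP//B3LYP-D3(BJ)/def2-SVP in the gas phase. The treatment of low modes after Grimme places the entropy of each vibration between that of a harmonic oscillator and that of a free rotor, the softer the vibration the closer to the rotor, while zero-point energy and enthalpy stay harmonic. Treated that way, the step has a barrier of 31.2 kcal/mol in free energy (low modes after Grimme, 1 atm) above the separated molecules at ωB97M-V/def2-TZVP//B3LYP-D3(BJ)/def2-SVP in the gas phase. The standard state is the remaining setting, and the harmonic treatment there comes to a barrier of 28.9 kcal/mol in free energy (harmonic, 1 M) above the separated molecules at ωB97M-V/def2-TZVP//B3LYP-D3(BJ)/def2-SVP in the gas phase. With the low modes after Grimme, the same standard state leads to a barrier of 29.3 kcal/mol in free energy (low modes after Grimme, 1 M) above the separated molecules at ωB97M-V/def2-TZVP//B3LYP-D3(BJ)/def2-SVP in the gas phase.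

Now for the zero. So far every count began at the separated molecules. The two partners also form a complex, the minimum at the reactant end of the path. Counted from that complex, the calculation places a barrier of 18.1 kcal/mol in electronic energy above the complex of the two partners at ωB97M-V/def2-TZVP//B3LYP-D3(BJ)/def2-SVP in the gas phase. In free energy the same complex leads to a barrier of 20.6 kcal/mol in free energy (low modes after Grimme, 1 M) above the complex of the two partners at ωB97M-V/def2-TZVP//B3LYP-D3(BJ)/def2-SVP in the gas phase. The gap between the two zeros can also be read at the level of the geometries. Counted from the complex of the two partners the barrier in electronic energy at B3LYP-D3(BJ)/def2-SVP in the gas phase is 5.4 kcal/mol higher than counted from the separated molecules. One caution: in a basis of this size each partner borrows the other's basis functions once the two are close, which lowers the complex and the transition state by a few kcal/mol against the separated molecules (basis-set superposition).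

Where does the step lead? It ends in `COC1=C(C)CO[C@@H](C(F)F)C1`. The path has a reaction energy that comes to -22.8 kcal/mol in electronic energy between the minima at the two ends of the path at B3LYP-D3(BJ)/def2-SVP in the gas phase. The path also has a reaction energy that comes to -24.1 kcal/mol in electronic energy between the minima at the two ends of the path at ωB97M-V/def2-TZVP//B3LYP-D3(BJ)/def2-SVP in the gas phase.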